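A: Read `CC/[CH:3]=[CH:5]/[CH2:8][CH2:7]/[CH:9]=[CH:2]/C` from its two ends. C3 carries an ethyl group and C2 a methyl group, and each of these carbons sits on a double bond, C3 to C5 and C2 to C9. Between C5 and C9 stand two methylene carbons, C8 and C7.

B: So what has to change?

A: C2-C3 forms and C7-C8 breaks. C8-C5 rises to a double bond and C9-C7 rises to a double bond; C5-C3 drops to a single bond and C2-C9 drops to a single bond. The chain C3, C5, C8, C7, C9, C2 closes on itself, and at the transition state the reacting atoms form a ring of six atoms.

B: What do the products look like?

A: Each has two vinyl groups, one made of C5 and C8 on C3, the other of C9 and C7 on C2. The ethyl group stays on C3 and the methyl group stays on C2.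

B: Then both paths share one list of bonds. Where is the fork?

A: In the shape of that ring: boat on one path, chair on the other. The boat path is `CC/[CH:3]=[CH:5]/[CH2:8][CH2:7]/[CH:9]=[CH:2]/C>>CC[C@@H:3]([C@@H:2](C)[CH:9]=[CH2:7])[CH:5]=[CH2:8]`, ending in `C=C[C@H](C)[C@@H](C=C)CC`. The chair path is `CC/[CH:3]=[CH:5]/[CH2:8][CH2:7]/[CH:9]=[CH:2]/C>>CC[C@H:3]([C@@H:2](C)[CH:9]=[CH2:7])[CH:5]=[CH2:8]`, ending in `[CH2:8]=[CH:5][C@H:3](CC)[C@@H:2](C)[CH:9]=[CH2:7]`. As drawn, the two products differ in the configuration at C3.

B: That leaves three questions. What do the changing bonds measure at each transition state, how high is each barrier, and in what do the two transition states differ?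

A: Start with the boat. Its optimised saddle point shows C2-C3 at 2.29 Å and C7-C8 at 2.32 Å at the boat transition state.

B: Are those two distances apart?

A: In the calculation, C2-C3 at the boat transition state, 2.29 Å, and C7-C8, 2.32 Å, are about the same. A word on the scale for the next step: the bond orders are of Wiberg's kind, in the IAO basis, at B3LYP-D3(BJ)/def2-SVP. On average the two forming and breaking bonds stand at 53% of their change in bond order at the boat transition state, and at the boat transition state, C2-C3 is less advanced than C7-C8.

B: Now the chair.

A: Its saddle point has C2-C3 at 2.12 Å and C7-C8 at 2.16 Å at the chair transition state. On average the two forming and breaking bonds stand at 53% of their change in bond order.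

B: Where do the two saddle points stand along their paths?

A: The transition state is central in both paths.

B: How high are the barriers?

A: For all energies here, energies are given in electronic energy at ωB97M-V/def2-TZVP//B3LYP-D3(BJ)/def2-SVP in the gas phase, unless something else is named, and a barrier is counted from the reactant at its lowest located minimum. In the calculation, from the chair path to the boat path the barrier in electronic energy above the reactant at its lowest located minimum at ωB97M-V/def2-TZVP//B3LYP-D3(BJ)/def2-SVP in the gas phase goes up by 8.9 kcal/mol, from 40.9 kcal/mol to 49.8 kcal/mol. On these numbers, the chair path is favoured over the boat path, of the paths computed.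

B: What about the two products, measured against the reactant?

A: Here the reaction energy in electronic energy between the separate, relaxed molecules of the two sides at ωB97M-V/def2-TZVP//B3LYP-D3(BJ)/def2-SVP in the gas phase on the chair path, 2.7 kcal/mol, and that on the boat path, 3.4 kcal/mol, are about the same.

B: Back to the transition states, one bond at a time. What of the forming bond?

A: C2-C3 at the chair transition state, 2.12 Å, is shorter than that bond at the boat transition state, 2.29 Å.

B: And the breaking bond?

A: C7-C8 at the boat transition state, 2.32 Å, is longer than that bond at the chair transition state, 2.16 Å.

B: How far have the two bonds come on each path?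

A: The mean share of their change in bond order that the two forming and breaking bonds have made at the chair transition state, 53%, and that at the boat transition state, 53%, are about the same.

B: How evenly do they move?

A: The synchronicity at the chair transition state, 0.90, is larger than that at the boat transition state, 0.74.

B: What does the level used for the geometries give for the two barriers?

A: There, the barrier in electronic energy above the reactant at its lowest located minimum at B3LYP-D3(BJ)/def2-SVP in the gas phase on the boat path, 42.1 kcal/mol, is higher than that on the chair path, 35.1 kcal/mol.

B: Does the C2-C3 distance at the transition state go along with the barrier?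

A: In this pair the lower barrier in electronic energy above the reactant at its lowest located minimum at ωB97M-V/def2-TZVP//B3LYP-D3(BJ)/def2-SVP in the gas phase goes with the shorter C2-C3 distance at the transition state.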